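Two bonds have to change in `C[C:1](=O)[N:8](C)/[C:2](C)=[N:5]/C1CCC1>>C[C:1](=O)[N:5](C1CCC1)/[C:2](C)=[N:8]/C`: C1-N5 forms and C1-N8 breaks. As drawn, from left to right, this step is a 1,3-shift of an acyl group between the two nitrogens of an amidine. In the reactant, the amidine carbon C2 carries a methyl group, a single bond to N8 and a double bond to N5. C1 is the carbonyl carbon of an acetyl group, and it bears its oxygen and a methyl group. That acetyl group stands on N8, which also bears a methyl group of its own. N5 carries a cyclobutyl group. The cyclobutyl group is a ring of four carbons, joined to the nitrogen through one of them. The product is again an amidine, with the acetyl and cyclobutyl groups both on N5 and the methyl group alone on N8. N8-C2 rises to a double bond, and C2-N5 drops to a single bond. The two molecules are neutral isomers of each other, and neither has a hydrogen on a nitrogen. A barrier is counted from the reactant at its lowest located minimum; the level is B3LYP-D3(BJ)/def2-SVP throughout, and the kind of energy is electronic; every structure stays as optimised in the gas phase; a solvent model changes the energy alone. From the gas phase to a conductor-like polarizable continuum model of acetonitrile this step's barrier goes from 30.2 kcal/mol to 26.6 kcal/mol, and the shift is -3.6 kcal/mol. In the class as counted, 86 steps, this change of medium moves the barrier by -2.1 kcal/mol in the median; -3.8 kcal/mol to -0.8 kcal/mol covers eight of ten steps; this step, itself counted, lies within that span. Should a further step of the class come up, to get the barrier in the conductor-like model of acetonitrile, take 2.1 kcal/mol off the one in the gas phase; the margin that goes with the estimate is 1.7 kcal/mol (so far does the span reach from its median); the margin speaks of the shift alone and leaves open whether the continuum model is right; with 1.7 kcal/mol of margin on 2.1 kcal/mol, eight cases of ten share the sign of the shift, while its size runs from -3.8 kcal/mol to -0.8 kcal/mol: which way is settled, how far is not. Worked through for this step, 30.2 kcal/mol less 2.1 kcal/mol equals 28.1 kcal/mol; the calculation in the conductor-like model of acetonitrile gives 26.6 kcal/mol, and that leaves 1.5 kcal/mol, inside the margin; with nothing taken off the gap would be 3.6 kcal/mol.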